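The bonds to be made in `[CH2:5]=[S+:7][O-:6].CCC(=O)/[CH:1]=[CH:8]\C>>CCC(=O)[C@H:1]1[CH2:5][S:7][O:6][C@H:8]1C` are C5-C1 and O6-C8. Two drawn double bonds are affected on the way: C5-S7 drops to a single bond, and C1-C8 drops to a single bond. As drawn, from left to right, this step is a 1,3-dipolar cycloaddition of a sulfine (a thiocarbonyl oxide) to an alkene.

The sulfine `[CH2:5]=[S+:7][O-:6]` is a chain of three heavy atoms. The methylene carbon C5 is joined by a double bond to S7, which carries a formal positive charge, and S7 is joined by a single bond to O6, which carries a formal negative charge. The alkene `C/[CH:8]=[CH:1]\C(=O)CC` holds the double bond between C1 and C8. C1 bears the propanoyl group and one hydrogen; C8 bears a methyl group and one hydrogen. The two ends of the sulfine chain each take one alkene carbon: C5 goes to C1, and O6 goes to C8. The product `CCC(=O)[C@H:1]1[CH2:5][S:7][O:6][C@H:8]1C` holds a ring of five atoms, C1, C5, S7, O6 and C8, in which neither S7 nor O6 carries a formal charge. In that ring, C1 and C8 are stereocentres, and they keep the propanoyl group and the methyl group as substituents. The path followed here has an exo transition state, in which the propanoyl carbonyl group is s-cis to the reacting double bond beside it.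

The drawing leaves open how the path runs. In what comes, by bond order is meant the Wiberg bond order in the IAO basis, by charge the IAO charge. For the energies, barriers are counted from the complex of the two partners; unless something else is named they are given in electronic energy, in the gas phase, at B3LYP-D3(BJ)/def2-SVP. The atoms to watch are C1 and C8, with their new partners C5 and O6. 25% into the stretch of the path in which the bonds change, the electronic energy at B3LYP-D3(BJ)/def2-SVP in the gas phase stands at 11.6 kcal/mol above the complex of the two partners; C5-C1 is 2.53 Å long (bond order 0.14), O6-C8 is 2.28 Å long (0.16).

Where does the transition state lie? The transition state comes at 45% of the stretch of the path in which the bonds change. How far have the bond changes come there? Judged by how far the bond changes have come, the transition state is early. How high does it stand? The saddle point carries a 15.0 kcal/mol barrier in electronic energy above the complex of the two partners at B3LYP-D3(BJ)/def2-SVP in the gas phase. Beside it stands a 22.2 kcal/mol barrier in electronic energy above the complex of the two partners at ωB97M-V/def2-TZVP//B3LYP-D3(BJ)/def2-SVP in the gas phase.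

Do C5-C1 and O6-C8 change one after the other or at the same time? Along the path O6-C8 and C5-C1 change together. And which of the two has come further at the transition state? O6-C8 and C5-C1 are about equally far along at the transition state.

The atom pairs to read next are again C5 with C1 and O6 with C8. 75% into the stretch of the path in which the bonds change, the electronic energy at B3LYP-D3(BJ)/def2-SVP in the gas phase stands at 1.8 kcal/mol below the complex of the two partners; C5-C1 is 1.89 Å long (bond order 0.78), O6-C8 is 1.77 Å long (0.73). The point at 75% of that stretch is not the path's end: its energy stands 31.8 kcal/mol above the minimum at the product end of the path. The calculation gives a reaction energy in electronic energy between the minima at the two ends of the path at B3LYP-D3(BJ)/def2-SVP in the gas phase that comes to -33.6 kcal/mol. Oxidised sulfur needs a larger basis than def2-SVP. On the same geometries the more reliable ωB97M-V/def2-TZVP gives this step a reaction energy of -29.6 kcal/mol.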